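Notes to self on the cyclopropanol plus isocyanic acid step, `[OH:2][CH:10]1[CH2:11][CH2:9]1.O=[C:4]=[NH:6]>>[O:2]=[CH:10][CH:11]=[CH2:9].O=[CH:4][NH2:6]`.

What the drawings show. `[OH:2][CH:10]1[CH2:11][CH2:9]1` is a three-membered carbon ring. C10 bears the hydroxyl group, whose oxygen is O2 and whose hydrogen is H2. C11 is a ring methylene, and H11 is one of its hydrogens. C9 is the other ring methylene. The partner `O=[C:4]=[NH:6]` has its carbon C4 doubly bonded to an oxygen on one side and to N6 on the other; N6 already carries one hydrogen.

The products are `[CH2:9]=[CH:11][CH:10]=[O:2]` and `[NH2:6][CH:4]=O`. Reading across the arrow: H11-C11 breaks and C4-H11 forms, so one hydrogen goes from ring carbon to the central carbon of the partner. H2-O2 breaks and N6-H2 forms, so the hydroxyl hydrogen goes to nitrogen. The ring bond C10-C9 breaks, which opens the ring. C10-O2 rises to a double bond, C11-C9 rises to a double bond, and N6-C4 drops to a single bond. Two hydrogens are handed over in the same step, and at the saddle point the reacting atoms form a ring of eight.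

Questions to carry along the path. Where does the transition state lie? How high is it? Do the two halves of the hydroxyl hydrogen's transfer go together? How does the ring opening stand against the hydrogen transfers at the top?

Conventions, so I do not trip over them later: the level is B3LYP-D3(BJ)/def2-SVP in the gas phase and the energies are given in electronic energy, unless something else is named; a barrier is counted from the complex of the two partners; bond orders are Wiberg bond orders in the IAO basis.

Start at the reactant end and look at where the two hydrogens stand relative to C4 and N6, and at the ring bond: at 1% of the stretch of the path in which the bonds change the electronic energy at B3LYP-D3(BJ)/def2-SVP in the gas phase is 13.9 kcal/mol above the complex of the two partners, with C4-H11 at 1.96 Å (bond order 0.02), N6-H2 at 1.69 Å (0.11), H11-C11 at 1.08 Å (0.93), C10-C9 at 1.62 Å (0.92), H2-O2 at 0.97 Å (0.76).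

Next thing to look at is the top of the profile, same five bonds, with an eye on each hydrogen's two contacts. In the calculation, at 57% of that stretch the energy is 56.9 kcal/mol, with C4-H11 at 1.44 Å (bond order 0.34), N6-H2 at 1.42 Å (0.35), H11-C11 at 1.28 Å (0.55), C10-C9 at 2.08 Å (0.40), H2-O2 at 1.11 Å (0.52).

As for where that puts the saddle point, judged by how far the bond changes have come, the transition state is central.

Now the ring bond against the carbon-to-carbon hydrogen: at the transition state, H11-C11 is less advanced than C10-C9, and at the transition state, C4-H11 is less advanced than C10-C9. Against the hydroxyl hydrogen, C10-C9 is further along than H2-O2 at the transition state.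

Within each transfer, breaking against making: at the transition state, H11-C11 and C4-H11 are about equally far along, and at the transition state, H2-O2 and N6-H2 are about equally far along.

Height of the step: the path's own level yields a barrier in electronic energy above the complex of the two partners at B3LYP-D3(BJ)/def2-SVP in the gas phase that comes to 56.9 kcal/mol. A single point on the same geometry gives a barrier in electronic energy above the complex of the two partners at ωB97M-V/def2-TZVP//B3LYP-D3(BJ)/def2-SVP in the gas phase that comes to 71.2 kcal/mol.

Last question, the hydroxyl hydrogen over the whole path: along the path H2-O2 and N6-H2 change together.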